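What am I looking at? The first reaction is drawn as `C[N:4](O)[C:1](=[O:8])[CH2:13][C:7]#N>>[O:8]=[C:1]=[CH2:13].C[N:4](O)[C:7]#N`. The second reaction is drawn as `C[CH2:11][CH2:3][NH:5][CH2:2]N>>N[CH-:2][NH+:5]=[CH2:3].C[CH3:11]`.

I start with the first reaction. What goes in is an amide. Its carbonyl carbon is C1, with O8 on it. Its nitrogen is N4, and N4 carries a methyl group and a hydroxyl group besides C1. On the other side of C1 sits the methylene carbon C13. C13 carries the cyano group, whose carbon is C7. I write the chain down: N4, C1, C13, C7.

Now the changes, one at a time. N4-C7 forms. C13-C7 breaks. N4-C1 breaks. I count one bond made and two lost. C13-C1 rises to a double bond. The carbon-oxygen bond at C1 is drawn double at both ends, and I leave it there. The triple bond of the cyano group is drawn at both ends too.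

I check the neighbours atom by atom. N4 gives up C1 and takes C7, and it still has three neighbours. C7 gives up C13 and takes N4, and it keeps its nitrogen. C1 starts with three neighbours and ends with O8 and C13. So the cyano group has moved from C13 to N4, and the amide has come apart at N4-C1.

What stands at the end that was not there at the start? One product is a ketene, built from C13, C1 and O8. The other is a cyanamide: N4 now bears the methyl group, the hydroxyl group and the cyano group. The hydrogens sit on the methyl group, on the hydroxyl group and on C13, and I find them on the same atoms at the end. At the saddle point, four of the five named atoms form a ring, and a bond that changes only in its computed order lies outside it. The ring holds N4, C1, C13 and C7, and C1-O8 is the bond outside.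

All barriers here stand at ωB97M-V/def2-TZVP on geometries from B3LYP-D3(BJ)/def2-SVP in the gas phase; each barrier is counted from the minimum at the reactant end of the path. A frequency calculation at B3LYP-D3(BJ)/def2-SVP gives the zero-point and thermal terms; the temperature is 298.15 K. The barrier of the first reaction, kind by kind, in kcal/mol: 85.4 (electronic energy), 82.8 (with zero-point energy), 82.6 (enthalpy), 83.2 (free energy, harmonic, 1 atm), 83.1 (free energy, low modes after Grimme, 1 M).

Now the second reaction, from its own drawing. What goes in is an open chain with two amine nitrogens. A methyl group sits on C11. C11 is joined to C3, C3 to N5, and N5 to C2. So a propyl group stands on N5. N5 carries a hydrogen of its own. C2 carries an amino group, H2 and a further hydrogen.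

The changes again, one at a time. C2-H2 breaks. C3-C11 breaks. C11-H2 forms. I count one bond made and two lost. C3-N5 rises to a double bond. C2-N5 is drawn single at both ends, and I leave it there.

Neighbours next. C11 gives up C3 and takes H2. C2 gives up H2 and keeps N5, the amino group and its further hydrogen. N5 keeps its hydrogen. So H2 has gone from C2 to C11, and the ethyl end of the propyl group has left C3.

At the end I find ethane, built from the methyl group, C11 and H2. Beside it stands a charged structure: N5 bears a formal plus charge, C2 bears a formal minus charge, and the amino group is still on C2. At the saddle point, the reacting atoms form a ring of five atoms: C2, H2, C11, C3 and N5.

For the second reaction, in kcal/mol: 87.4 in electronic energy, 81.8 with zero-point energy, 82.1 as an enthalpy, 81.8 as a free energy (harmonic, 1 atm), 81.6 as a free energy (low modes after Grimme, 1 M).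

From 1 atm to 1 M neither free-energy barrier moves: in each reaction one species becomes one saddle point. What is left of the last step once the standard state is set aside, about 0.0 in the first reaction and about -0.2 kcal/mol in the second, is the low modes' treatment after Grimme.

Back to the drawings. In each reaction one bond forms and two break, and one of the two that break joins carbon to carbon. The bond that forms joins nitrogen to carbon in the first reaction and carbon to hydrogen in the second. The first reaction brings a carbonyl group, a cyano group and a hydroxyl group. The second reaction brings none of those groups. Its products include a structure drawn with formal charges, and the products of the first reaction carry none. Putting the two drawings side by side, I note that in the second reaction a hydrogen is among the atoms whose bonds form or break, in the first reaction none is; both start from one molecule and end as more than one; the two are paired because their electronic barriers lie within 5.0 kcal/mol, their heavy atoms within three, they share no molecule and are not of one class. In electronic energy the second reaction's barrier is the higher by 2.0 kcal/mol; in free energy (low modes after Grimme, 1 M) the first reaction's is, by 1.5 kcal/mol: the order has turned round. Step by step, the first reaction's barrier less the second's changes by +3.0 with zero-point energy, by -0.5 on the way to enthalpy, by +0.9 on the way to free energy and by +0.1 kcal/mol in the last step; a plus raises the first reaction's barrier against the second's. No other step moves the gap as far as zero-point energy does; that step leads in 81 of every 100 pairs of this kind (a hydrogen at the changing bonds in one reaction alone; both from one molecule to more than one) chosen as this one is, computed alike, in which one step leads at all. Adding zero-point energy moves the second reaction's barrier by -5.6 and the first reaction's by -2.6 kcal/mol: the second reaction's step is the lower.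

The bond C2-H2 breaks in the second reaction, and it sits on C2, the carbon that carries the amino group and is bonded to N5. Counted off the drawings, the first reaction has six bonds to hydrogen at its start and the second twelve. The first reaction has six modes above 2,500 cm-1 in the reactant and six at the saddle point; the second has twelve and eleven; in both the first count equals the number of bonds to hydrogen atoms; C2-H2, the one bond to hydrogen that breaks in the second reaction, stands beside one such mode that is missing at its saddle point; the first reaction has no bond to hydrogen that breaks and keeps every such mode. The modes above 2,500 cm-1 move the first reaction's barrier by +0.4 and the second's by -3.6 kcal/mol: the second reaction's part is the lower; all other modes together move the first's by -3.0 and the second's by -2.0 kcal/mol. In this pair, as in 82 of 100 of its kind, the lower zero-point step is that of the reaction with a hydrogen among the atoms whose bonds form or break; here every pair of the kind is counted, whichever step leads, and only the two zero-point steps are compared. The modes above 2,500 cm-1 are the stretches of the bonds to hydrogen; in the second reaction the hydrogen whose bond breaks has no such stretch at the saddle point, and that stretch's zero-point energy comes off the barrier; the modes above 2,500 cm-1 put 4.0 kcal/mol between the two zero-point steps, and all other modes together close 1.0 kcal/mol of that gap again.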